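The methylsulfonyl member is drawn as `C[N:3]=[N+:9]=[N-:7].CS(=O)(=O)[C:5](C)=[CH2:4]>>CS(=O)(=O)[C@:5]1(C)[N:7]=[N:9][N:3](C)[CH2:4]1`, and the formyl member as `C[N:3]=[N+:9]=[N-:7].C[C:5](C=O)=[CH2:4]>>C[N:3]1[N:9]=[N:7][C@:5](C)(C=O)[CH2:4]1`.

As drawn, from left to right, either reaction is a 1,3-dipolar cycloaddition of an azide to an alkene.

Both reactions start from the same azide, whose three nitrogens are linked in the sequence N3, N9, N7, with a methyl group on N3, a formal positive charge on N9 and a formal negative charge on the terminal N7. The alkene has the same frame in both: C4 is a terminal methylene, and C5, joined to it by the double bond, carries a methyl group. In either reaction two bonds form, N3-C4 and N7-C5, and no bond is drawn as breaking. C4-C5 drops to a single bond, and N3-N9 drops to a single bond. The one group that is changed is the remaining substituent on C5, so it stands directly on an atom that takes a new bond. In the methylsulfonyl member this substituent is joined through a sulfur that also bears two oxygens and a methyl group; in the formyl member it is joined through a carbon that bears a doubly bonded oxygen and a hydrogen. Each product is a neutral ring of five atoms, N3, N9, N7, C5 and C4, with a double bond between N7 and N9. N3 keeps its methyl group, and C5 holds its methyl group and the changed group.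

The two barriers have the same kind of zero: the separated molecules; the geometries come from B3LYP-D3(BJ)/def2-SVP for both kinds of energy, the harmonic frequencies from the same level; at 1.0 kcal/mol or less a gap counts as too close to call; all barriers here come from one level, B3LYP-D3(BJ)/def2-SVP, in the gas phase; a zero-point-corrected energy holds the electronic energy and the zero-point energy of the harmonic vibrations.

The barriers in electronic energy are 9.8 kcal/mol for the methylsulfonyl member and 12.2 kcal/mol for the formyl member; the methylsulfonyl member's is the lower by 2.4 kcal/mol.

In the zero-point-corrected energy, the methylsulfonyl member has a barrier of 11.2 kcal/mol and the formyl member one of 13.4 kcal/mol; between the two lies a gap of 2.2 kcal/mol, the methylsulfonyl member being the lower.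

The barriers move by +1.4 kcal/mol for the methylsulfonyl member and by +1.2 kcal/mol for the formyl member between electronic energy and the zero-point-corrected energy: the gap (the formyl member's barrier less the methylsulfonyl member's) goes from +2.4 kcal/mol to +2.2 kcal/mol and so moves by 0.2 kcal/mol.

With 837 pairs of 758 reactions of this class counted, 1.2 kcal/mol is the median size of a barrier's move and 0.1 kcal/mol that of a gap's; eight of ten gaps move by 0.2 kcal/mol or less; taken over the 487 pairs whose gap is called in electronic energy: the same order in the zero-point-corrected energy in 466, the other order in none, too close to call in 21; this pair is among those counted.

Turning to a further pair of the class, the gap in the zero-point-corrected energy is estimated as the gap in electronic energy, plus or minus 0.2 kcal/mol in eight cases of ten; a barrier by itself moves by 1.2 kcal/mol in the median, at least twice as far as a gap (0.1 kcal/mol); the 0.2 kcal/mol comes from the spread of the gaps' moves and says nothing of the error of the harmonic treatment.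

With 0.2 kcal/mol, the move of this pair's gap lies within the allowance of 0.2 kcal/mol; and the order stands: the lower barrier is the methylsulfonyl member's in electronic energy and in the zero-point-corrected energy.

How often such an estimate holds was counted on some computed cases of the class; for further cases it may hold less often.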